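`N#C[CH2:7][C:2](=O)[CH:4]=[N+:9]=[N-:3]`

The carbonyl carbon C2 has two carbon neighbours: the methylene carbon C7, which bears the cyano group, and C4, which bears one hydrogen and the diazo group, with N9 bonded to C4 and N3 at the chain end. The step is drawn as `N#C[CH2:7][C:2](=O)[CH:4]=[N+:9]=[N-:3]>>N#C[CH2:7][CH:4]=[C:2]=O.[N:9]#[N:3]`. As drawn, from left to right, this step is a Wolff rearrangement. The reactant `N#C[CH2:7][C:2](=O)[CH:4]=[N+:9]=[N-:3]` is a diazo ketone in which N9 carries the formal positive charge and N3 the formal negative charge. The products are the ketene `N#C[CH2:7][CH:4]=[C:2]=O` and dinitrogen `[N:9]#[N:3]`. C4-N9 breaks, and N9-N3 rises to a triple bond in the departing dinitrogen. C7-C2 breaks and C7-C4 forms: C7 passes from C2 to C4, carrying the cyano group. C2-C4 rises to a double bond. Every barrier here is an electronic energy at B3LYP-D3(BJ)/def2-SVP; each barrier stands above the reactant at its lowest located minimum; every structure stays as optimised in the gas phase; a solvent model changes the energy alone. For this step the calculation gives a barrier of 46.1 kcal/mol in a conductor-like polarizable continuum model of acetonitrile and of 46.6 kcal/mol in the SMD (solvation model based on density) continuum model of acetonitrile, a shift of +0.5 kcal/mol with the change of model. Taking the 110 counted steps of the class together, the shift of the barrier has +0.6 kcal/mol as its median and +0.3 kcal/mol to +0.8 kcal/mol as the span of eight in ten; this step, itself counted, lies within that span. For a further step that belongs to this class, the barrier in the conductor-like model of acetonitrile plus 0.6 kcal/mol serves as the estimate of the one in the SMD model of acetonitrile, the margin being 0.3 kcal/mol (so far does the span reach from its median); what the margin covers is the shift's spread among the counted steps, not a model's error. This step's barrier by the rule is 46.1 kcal/mol plus 0.6 kcal/mol, which is 46.7 kcal/mol, and the calculation in the SMD model of acetonitrile has 46.6 kcal/mol; the two lie 0.1 kcal/mol apart, inside the margin; the barrier in the conductor-like model of acetonitrile, left as it is, lies 0.5 kcal/mol from the value computed in the SMD model of acetonitrile. On the same geometries the more reliable ωB97M-V/def2-TZVP puts this step's gas-phase barrier 9.9 kcal/mol lower than B3LYP-D3(BJ)/def2-SVP does.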